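The forecaster could see the two drawn structures, the bonds that change, the level and the medium; it could see no number of the calculation. Partner A is `[CH-:4]=[NH2+:2]`, which bears N2, C4 and H2, and partner B is `[CH:6]#[C:3]C(C)N`, which bears C3 and C6. In partner A, C4 carries the formal negative charge and N2 the formal positive charge, and H2 is one of the two hydrogens on N2. In partner B, C6 is the terminal alkyne carbon, and C3 is the internal one, which bears the aminoethyl group. In this step C4-C6 forms, H2 passes from N2 to C3, so C3-H2 forms and N2-H2 breaks, and the triple bond C3-C6 becomes the double bond of the product.

What could be expected from the structures alone? The forecaster judged partner A to be a high-energy form with strongly separated charge. It reasoned that relief of that separation would drive the step. The forecaster concluded that so strongly downhill a step should have an early transition state. The forming C4-C6 bond should still be long at that point. The N2-H2 bond should be stretched only slightly, with the hydrogen still close to nitrogen. A bare carbanion-like centre meeting an unactivated terminal alkyne was expected to give a low barrier.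

What kind of path links the two ends? The calculation locates a transition state with a single imaginary frequency of 415i cm-1, and the path has a single stage.

How long is the new carbon-carbon bond? The path ends with C4-C6 at 1.47 Å at the product end of the path. And at the transition state? The optimised structure has C4-C6 at 2.16 Å at the transition state. The forecast of 2.25 Å for C4-C6 was 0.09 Å too long, which counts as a hit.

Where is the travelling hydrogen? The path opens with N2-H2 at 1.03 Å at the reactant end of the path, and the computed saddle geometry has N2-H2 at 1.09 Å at the transition state. The forecast of 1.20 Å for N2-H2 was 0.11 Å too long. Its new partner on the alkyne appears as C3-H2 at 1.79 Å, and the path ends with C3-H2 at 1.10 Å at the product end of the path. Along the path N2-H2 and C3-H2 change together.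

Has charge passed between the two molecules? Bond orders are Wiberg bond orders in the IAO basis and charges are IAO charges, at B3LYP-D3(BJ)/def2-SVP. On this count, partner A has given up 0.21 e of charge at the transition state, and partner B has taken up 0.21 e of charge at the transition state. The carbon under attack from partner A's side is C6, and the carbon that receives the hydrogen is C3. For C3 the path opens with a charge of -0.07 e on C3 at the reactant end of the path and arrives at a charge of -0.22 e on C3 at the transition state.

How far have the bonds come? The transition state carries C4-C6 with a bond order of 0.37, C3-H2 with a bond order of 0.15 and N2-H2 with a bond order of 0.71. Beside them, the alkyne bond stands as C3-C6 with a bond order of 2.48. On the scale of the whole change, C4-C6 has covered 34% of the way to its product bond order, C3-H2 has covered 16% of the way to its product bond order and N2-H2 has covered 14% of the way to its product bond order. On average the three forming and breaking bonds stand at 21% of their change in bond order. The blind forecast that the transition state would be early holds: this is an early transition state.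

What remains is the price of reaching this structure. Unless something else is named, an energy here is an electronic energy at M06-2X/def2-TZVP on geometries from B3LYP-D3(BJ)/def2-SVP in the gas phase, and a barrier is counted from the separated molecules. The cost of bending the two molecules into their transition-state shapes comes in here: the electronic distortion energy of partner B at B3LYP-D3(BJ)/def2-SVP in the gas phase, 13.2 kcal/mol, is larger than that of partner A, 6.8 kcal/mol. Set against that stands the attraction between them, and the 6.8 kcal/mol of electronic energy to distort partner A, the 13.2 kcal/mol of electronic energy to distort partner B and the electronic interaction energy of -13.3 kcal/mol between them add up to the barrier of 6.7 kcal/mol in electronic energy above the separated molecules at B3LYP-D3(BJ)/def2-SVP in the gas phase.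

How high is the step, then? Across the three methods, the barrier in electronic energy above the separated molecules in the gas phase, always with the saddle point and the minima on both sides as optimised at B3LYP-D3(BJ)/def2-SVP, comes to 6.7 kcal/mol at B3LYP-D3(BJ)/def2-SVP, 12.8 kcal/mol at ωB97M-V/def2-TZVP and 12.3 kcal/mol at M06-2X/def2-TZVP. The blind forecast of 12.0 kcal/mol for the barrier in electronic energy above the separated molecules at M06-2X/def2-TZVP//B3LYP-D3(BJ)/def2-SVP in the gas phase was 0.3 kcal/mol too low, which counts as a hit.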